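`C/[N:8]=[N:4]/C[C:6](=O)[OH:7]`

Four atoms make up the ring in which the bonds change at the saddle point: N8, N4, C6 and O7. What do the drawn structures say about them? In `C/[N:8]=[N:4]/C[C:6](=O)[OH:7]` the two nitrogen atoms N8 and N4 are joined by a double bond, N4 carries a methylene group, and that methylene group carries the carboxyl carbon C6 with its hydroxyl oxygen O7. In `C[N:8]([N:4]1C[C:6]1=O)[OH:7]` the hydroxyl group stands on N8, and N4, the methylene carbon and C6 make a three-membered ring that keeps the carbonyl oxygen. So C6-N4 forms, O7-N8 forms, C6-O7 breaks, and N4-N8 drops to a single bond. The whole step is `C/[N:8]=[N:4]/C[C:6](=O)[OH:7]>>C[N:8]([N:4]1C[C:6]1=O)[OH:7]`.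

Before any energy is quoted, a sceptic asks what kind of energy it is, where the geometries come from and from which point a barrier is counted. The convention is this: what follows is electronic energy at B3LYP-D3(BJ)/def2-SVP in the gas phase wherever nothing else is named, with each barrier counted from the minimum at the reactant end of the path.

How high is the climb to the four-membered ring? The calculation gives a barrier of 99.6 kcal/mol in electronic energy above the minimum at the reactant end of the path at B3LYP-D3(BJ)/def2-SVP in the gas phase. Where does the product end of the path lie? The calculation gives a reaction energy of 71.4 kcal/mol in electronic energy between the minima at the two ends of the path at B3LYP-D3(BJ)/def2-SVP in the gas phase.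

One number at one level leaves a question open: how far does it move when the level changes and the geometries stay? Take the same functional stripped of its dispersion term. The calculation then gives a barrier of 100.1 kcal/mol in electronic energy above the minimum at the reactant end of the path at B3LYP/def2-SVP//B3LYP-D3(BJ)/def2-SVP in the gas phase. Beside it stands a reaction energy of 71.5 kcal/mol in electronic energy between the minima at the two ends of the path at B3LYP/def2-SVP//B3LYP-D3(BJ)/def2-SVP in the gas phase. As for the size of that term's contribution, at B3LYP-D3(BJ)/def2-SVP, in electronic energy, the D3(BJ) dispersion term moves the barrier, counted from the minimum at the reactant end of the path, by 0.5 kcal/mol, which counts as about the same.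

What does another functional with another basis set give? The calculation yields a barrier of 103.2 kcal/mol in electronic energy above the minimum at the reactant end of the path at M06-2X/def2-TZVP//B3LYP-D3(BJ)/def2-SVP in the gas phase. For the two ends of the path it yields a reaction energy of 68.8 kcal/mol in electronic energy between the minima at the two ends of the path at M06-2X/def2-TZVP//B3LYP-D3(BJ)/def2-SVP in the gas phase. And the shift against the level of the geometries? By the calculation, going from B3LYP-D3(BJ)/def2-SVP to M06-2X/def2-TZVP//B3LYP-D3(BJ)/def2-SVP, in electronic energy in the gas phase, raises the barrier, counted from the minimum at the reactant end of the path, by 3.5 kcal/mol.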